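Start with the drawing: `c1ccc([N+:1](=[CH2:6])[O-:9])cc1.N#CC[C:2]#[CH:7]>>N#CC[C:2]1=[CH:7][O:9][N:1](c2ccccc2)[CH2:6]1`. The nitrone `[CH2:6]=[N+:1]([O-:9])c1ccccc1` carries a phenyl group on N1, and its C6 is a bare methylene end. The alkyne `[CH:7]#[C:2]CC#N` has a cyanomethyl group on C2, and C7 carries a hydrogen. Which bonds must form? C6-C2 and O9-C7, and the product `N#CC[C:2]1=[CH:7][O:9][N:1](c2ccccc2)[CH2:6]1` has a ring of five atoms. What is changed in the other member? Its alkyne is `[CH:7]#[C:2]C(F)F`, with a difluoromethyl group on C2 in place of the cyanomethyl group. You see that the change sits on an atom that gains a bond.

What would you say from these structures alone? The forecaster reasoned that both groups would act through induction. It argued that the barrier should hang on how low the accepting orbital of the alkyne lay. Two fluorines on the carbon next to the triple bond should pull electron density out of it more strongly than a cyano group, which the forecaster mistakenly placed one carbon further off, though it too sits on the carbon next to the triple bond. The forecaster thought that the cyanomethyl group would withdraw as well and would narrow the difference. The forecaster expected the lower barrier for the difluoromethyl member, and it guessed a figure for the gap.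

The setting, unless another is named: electronic energy, ωB97M-V/def2-TZVP//B3LYP-D3(BJ)/def2-SVP, the gas phase, with a barrier measured from the separated molecules. The blind forecast that the difluoromethyl member would have the lower barrier holds: the barrier in electronic energy above the separated molecules at ωB97M-V/def2-TZVP//B3LYP-D3(BJ)/def2-SVP in the gas phase for the cyanomethyl member, 9.1 kcal/mol, is higher than that for the difluoromethyl member, 6.7 kcal/mol. And the size of the gap? The blind forecast of 1.0 kcal/mol for the gap by which the difluoromethyl member would lie below the other, both barriers taken in electronic energy above the separated molecules at ωB97M-V/def2-TZVP//B3LYP-D3(BJ)/def2-SVP in the gas phase, came out 1.4 kcal/mol too small, which counts as a hit. What does the group on C2 do to the barrier, from one member to the other? The barrier in electronic energy above the separated molecules at ωB97M-V/def2-TZVP//B3LYP-D3(BJ)/def2-SVP in the gas phase of the cyanomethyl member lies 2.4 kcal/mol above that of the difluoromethyl member.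

Now look at each transition state, where the reacting atoms form a ring of five atoms. By bond order is meant the Wiberg bond order in the IAO basis, by charge the IAO charge, at B3LYP-D3(BJ)/def2-SVP. The transition state is early in both members. The group stands on C2. The next bond to ask about is C6-C2, and then O9-C7. C6-C2 and O9-C7 are about equally far along at the transition state of the difluoromethyl member. How evenly do the two forming bonds change in each member? The synchronicity at the transition state of the difluoromethyl member, 0.97, is larger than that at the transition state of the cyanomethyl member, 0.91. The two members are about the same in the mean share of their change in bond order that the two forming bonds have made, the charge on C6 and the charge on O9, all at the transition state.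

What about the alkyne carbons? On C2, the charge on C2 at the transition state of the difluoromethyl member, -0.14 e, is more negative than that at the transition state of the cyanomethyl member, -0.09 e. For C7 the calculation has a charge of -0.14 e on C7 at the transition state of the cyanomethyl member and a charge of -0.12 e on C7 at the transition state of the difluoromethyl member.

Where does the step end? The reaction energy in electronic energy between the separate, relaxed molecules of the two sides at ωB97M-V/def2-TZVP//B3LYP-D3(BJ)/def2-SVP in the gas phase for the difluoromethyl member, -58.9 kcal/mol, is lower than that for the cyanomethyl member, -55.2 kcal/mol. One more look at the two barriers, now at a second level: the barrier in electronic energy above the separated molecules at B3LYP-D3(BJ)/def2-SVP in the gas phase for the cyanomethyl member, 3.8 kcal/mol, is higher than that for the difluoromethyl member, 1.6 kcal/mol.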